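`COC(=O)CC[C:1](=[O:4])[CH2:6][SiH3:9]>>COC(=O)CC[C:1]([O:4][SiH3:9])=[CH2:6]`

`O=CC[C:1](=[O:4])[CH2:6][SiH3:9]>>O=CC[C:1]([O:4][SiH3:9])=[CH2:6]`

The two reactions drawn here belong to one class: read from left to right, each is a 1,3-shift of a silyl group from carbon to oxygen.

The single change between the two structures is one group on the side chain: the (methoxycarbonyl)methyl member carries a (methoxycarbonyl)methyl group where the formyl member carries a formyl group. Each substrate is a ketone. Its carbonyl carbon C1 holds the oxygen O4 and the methylene carbon C6, and C6 carries the silyl group through Si9. The third substituent on C1 is an unlabelled methylene carbon, and that carbon holds the changed group. This places the group further off: it stands one carbon away from C1, and the atom it is attached to neither gains nor loses a bond. The side chain of the (methoxycarbonyl)methyl member ends in a methyl ester, and that of the formyl member in an aldehyde. The reacting bonds are the same in both reactions: Si9-O4 forms, Si9-C6 breaks, C1-O4 drops to a single bond and C6-C1 rises to a double bond. Each product is a silyl enol ether with a terminal methylene at C6, and its side chain is drawn unchanged.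

A barrier means, for both members, the height above the reactant at its lowest located minimum; the geometries come from B3LYP-D3(BJ)/def2-SVP for both levels; gaps of 1.0 kcal/mol or less are left uncalled; the kind of energy and the medium stay the same throughout: electronic energy, in the gas phase.

At B3LYP-D3(BJ)/def2-SVP the calculation gives 32.2 kcal/mol for the (methoxycarbonyl)methyl member and 32.7 kcal/mol for the formyl member: 0.5 kcal/mol apart, and so too close to call.

At B3LYP-D3(BJ)/def2-TZVP the barrier is 29.5 kcal/mol for the (methoxycarbonyl)methyl member and 30.7 kcal/mol for the formyl member; the (methoxycarbonyl)methyl member's is the lower by 1.2 kcal/mol.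

With the change of level the (methoxycarbonyl)methyl member's barrier moves by -2.7 kcal/mol and the formyl member's by -2.0 kcal/mol; the formyl member's barrier less the (methoxycarbonyl)methyl member's makes a gap of +0.5 kcal/mol before the change and of +1.2 kcal/mol after, a move of 0.7 kcal/mol.

Over 196 counted pairs, made of 185 reactions of this class, the median size of a barrier's move is 1.6 kcal/mol, that of a gap's move 0.4 kcal/mol; 0.7 kcal/mol or less is the move of eight gaps in ten; the order that is called at B3LYP-D3(BJ)/def2-SVP, in 127 pairs, stands at B3LYP-D3(BJ)/def2-TZVP in 115, is turned round in none and is too close to call in 12; this pair is one of those counted.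

When a further pair of the class is taken up, what the gap is at B3LYP-D3(BJ)/def2-SVP serves as the estimate at B3LYP-D3(BJ)/def2-TZVP, and eight of ten stay within 0.7 kcal/mol of that; the barriers themselves move at least twice as far: 1.6 kcal/mol in the median against 0.4 kcal/mol; these numbers leave aside how near either level comes to the truth.

This pair's gap moves by 0.7 kcal/mol, within the allowance of 0.7 kcal/mol; at B3LYP-D3(BJ)/def2-SVP the two are too close to call; at B3LYP-D3(BJ)/def2-TZVP the (methoxycarbonyl)methyl member has the lower barrier.

How often such an estimate holds was counted on some computed cases of the class; for further cases it may hold less often.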